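In `O=c1o[cH:1][c:7](C(F)(F)F)[cH:4][cH:2]1` the ring holds the ester group, with C1 bonded to the ring oxygen and C2 bonded to the carbonyl carbon. C7 stands next to C1 and carries the trifluoromethyl group, and C4 links C7 to C2. In `FC(F)[C:6]#[CH:3]` the triple bond joins C3, which bears a hydrogen, to C6, which bears the difluoromethyl group. The step is drawn as `O=c1o[cH:1][c:7](C(F)(F)F)[cH:4][cH:2]1.FC(F)[C:6]#[CH:3]>>O=C1O[C@H:1]2[C:7](C(F)(F)F)=[CH:4][C@@H:2]1[C:6](C(F)F)=[CH:3]2`. The step drawn here, read from left to right, is a Diels-Alder reaction of a 2-pyrone with an alkyne. Two bonds form, C2-C6 and C1-C3. C4-C7 rises to a double bond, C3-C6 drops from a triple to a double bond, and in the drawn product the ester group bridges C1 and C2.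

The forecaster reasoned that nothing would break in the step and expected one stage through a single transition state. It thought the pyrone an electron-poor diene and expected the trifluoromethyl group on C7 to make it poorer still. The forecaster judged the alkyne to be poor in electrons as well, on account of the difluoromethyl group on C6. With both partners poor in electrons, the orbital match should be weak, and the barrier should pay for that. The forecaster reasoned, mistakenly, that the ring oxygen would make C1 the more nucleophilic terminus, when a π donor on C1 in fact gives that role to the far terminus, C2. It reasoned that the difluoromethyl group would make C3 the more electrophilic end of the alkyne. On those premises, C1-C3 should form ahead of C2-C6. The forecaster concluded that the barrier and the bridged product ring would put the transition state at the centre of the path.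

The calculation takes up each of these questions in turn. For its energies, barriers are counted from the complex of the two partners; unless something else is named they are given in electronic energy, in the gas phase, at B3LYP-D3(BJ)/def2-SVP. For the bonds, bond orders are Wiberg bond orders in the IAO basis and charges are IAO charges.

Where does the transition state lie on the path? The transition state lies at 39% of the stretch of the path in which the bonds change. There the atoms to watch are C2 and C6, and C1 and C3: 39% into the stretch of the path in which the bonds change, the electronic energy at B3LYP-D3(BJ)/def2-SVP in the gas phase stands at 23.8 kcal/mol above the complex of the two partners; C2-C6 is 2.32 Å long (bond order 0.28), C1-C3 is 2.16 Å long (0.36). The climb to this saddle point comes out as a 25.8 kcal/mol barrier in electronic energy above the complex of the two partners at ωB97M-V/def2-TZVP//B3LYP-D3(BJ)/def2-SVP in the gas phase. Beside it the calculation places a 23.8 kcal/mol barrier in electronic energy above the complex of the two partners at B3LYP-D3(BJ)/def2-SVP in the gas phase. The blind forecast of 27.0 kcal/mol for the barrier in electronic energy above the complex of the two partners at B3LYP-D3(BJ)/def2-SVP in the gas phase was 3.2 kcal/mol too high. On the position of the saddle point, the blind forecast that the transition state would be central does not hold: judged by how far the bond changes have come at the transition state, 32% on average (under 40% early, over 60% late), the transition state is early; the per cent of the stretch says where it lies on the way, which is another measure. As to sequence, the blind forecast that C1-C3 would change before C2-C6 along the path has the numbers leaning in its favour: they put C1-C3 ahead, though not by enough on every measure for a firm call.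

Then the same atoms come up again, C2 and C6 on one side and C1 and C3 on the other: 74% into the stretch of the path in which the bonds change, the electronic energy at B3LYP-D3(BJ)/def2-SVP in the gas phase stands at 1.4 kcal/mol above the complex of the two partners; C2-C6 is 1.97 Å long (bond order 0.71), C1-C3 is 1.73 Å long (0.85). At 74% of that stretch the path is not yet at its end: the energy there lies 37.0 kcal/mol above the minimum at the product end of the path. The calculation gives a -35.6 kcal/mol reaction energy in electronic energy between the minima at the two ends of the path at B3LYP-D3(BJ)/def2-SVP in the gas phase. The blind forecast that the path would run in one stage holds: the path has a single stage.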